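The nitro member: `C/[N:6]=[CH:4]/[CH:1]=[C:2](/[N+](=O)[O-])[CH3:5]>>C[NH:6]/[CH:4]=[CH:1]\[C:2]([N+](=O)[O-])=[CH2:5]`. The methoxy member: `CO/[C:2](=[CH:1]/[CH:4]=[N:6]/C)[CH3:5]>>CO[C:2](/[CH:1]=[CH:4]\[NH:6]C)=[CH2:5]`.

One class holds both reactions shown: taken from left to right as drawn, either one is a [1,5] sigmatropic shift of hydrogen from a methyl group, cis to the imine carbon and facing the lone pair of nitrogen, to the nitrogen of a 1-azadiene, giving a dienamine.

What stays the same in both reactions is the chain of atoms N6, C4, C1, C2 and C5, with a methyl group on N6. The left-hand side of the nitro member and of the methoxy member is an azadiene in which C5 is a methyl carbon holding H5. The right-hand side is a dienamine in which N6 holds the former H5 and C5 is a methylene end. In both members H5-N6 forms and H5-C5 breaks; C5-C2 rises to a double bond, as does C1-C4; C2-C1 drops to a single bond, as does C4-N6. The one group that is changed stands on C2: a nitro group in the nitro member, a methoxy group in the methoxy member. On each side it is on an atom whose bonds change, next to C1 and C5, while C4 and N6 lie further off.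

A difference of 1.0 kcal/mol or less is too close to call; above that, the lower reaction energy is the more negative or less positive one; the reaction energies compared are electronic ones, from the single level B3LYP-D3(BJ)/def2-SVP; either member's reaction energy is a difference between the reactant and the product, each at its lowest located minimum: right-hand side less left-hand side; structures are not part of the comparison: reactants and products are the gas-phase ones in both media.

The reaction energies in the gas phase are 2.7 kcal/mol (the nitro member) and 2.4 kcal/mol (the methoxy member); with a difference of 0.3 kcal/mol no lower member is named.

For the reaction energy in a conductor-like polarizable continuum model of acetonitrile the calculation returns 4.3 kcal/mol for the nitro member and 3.1 kcal/mol for the methoxy member, so that the methoxy member lies 1.2 kcal/mol lower.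

Subtracting the nitro member's reaction energy from the methoxy member's gives the energy of a formal exchange: the methoxy member's reaction forwards, the nitro member's backwards.

Between the gas phase and the conductor-like model of acetonitrile the shifts in reaction energy are +1.6 kcal/mol for the nitro member, +0.7 kcal/mol for the methoxy member; the difference reads -0.3 kcal/mol in the gas phase and -1.2 kcal/mol in the conductor-like model of acetonitrile and so changes by 0.9 kcal/mol.

For this class the count runs over 146 pairs, which draw on 120 reactions: 0.9 kcal/mol is the median size of a difference's change, 0.7 kcal/mol that of a reaction energy's shift; in eight pairs out of ten the change is 1.9 kcal/mol or less; ranking is possible in the gas phase for 95 pairs: in the conductor-like model of acetonitrile the ranking comes out the same in 87, opposite in none, too close to call in 8; this pair was itself counted for the class.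

On a further pair from this class, the difference in the gas phase is kept as the estimate in the conductor-like model of acetonitrile, with 1.9 kcal/mol either way covering eight cases out of ten; the lower member stays the lower in 87 of 95 pairs that can be ranked; for a single reaction energy the median shift, 0.7 kcal/mol, is not above the 0.9 kcal/mol by which a difference changes; the accuracy of the continuum model is not what these counts test.

This pair's own difference changes by 0.9 kcal/mol between the two settings, within the rule's 1.9 kcal/mol; in the gas phase no lower member can be named, while in the conductor-like model of acetonitrile the methoxy member lies lower.

How often such an estimate holds was counted on some computed cases of the class; for further cases it may hold less often.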